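How do I read the step `CC[CH:4](CC)[CH2:5][S@:2](C)=[O:3]>>CC[C:4](CC)=[CH2:5].C[S:2][OH:3]`, and how high is its barrier?

The step drawn here, read from left to right, is a sulfoxide syn elimination. One bond has to form, H4-O3, and two have to break, H4-C4 and C5-S2. C4-C5 rises to a double bond, and S2-O3 drops to a single bond. H4 passes from C4 to O3. The reactant is a sulfoxide: S2, drawn with a defined configuration, bears a methyl group, O3 and the methylene carbon C5. C5 is joined to C4, and C4 carries H4 and two ethyl groups. One product is the alkene `[CH2:5]=[C:4](CC)CC`, with C5 as a methylene end and both ethyl groups on C4. The other is the sulfenic acid `C[S:2][OH:3]`, a chain of methyl group, S2, O3 and H4.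

Barriers are heights above the reactant at its lowest located minimum; the geometries are those optimised in the gas phase, and a solvent model enters by single-point energies on them; every barrier here is an electronic energy at B3LYP-D3(BJ)/def2-SVP. The barrier of this step is 23.9 kcal/mol in the gas phase, 25.5 kcal/mol in a conductor-like polarizable continuum model of toluene, a shift of +1.6 kcal/mol with the change of medium. Among the steps counted for the class, 127 in all, this change of medium moves the barrier by +1.1 kcal/mol in the median; +0.4 kcal/mol to +1.6 kcal/mol covers eight of ten steps; this step belongs to those counted and lies at the upper edge of that span. Where a further step of this class comes in, add 1.1 kcal/mol to its barrier in the gas phase to estimate the one in the conductor-like model of toluene, plus or minus 0.7 kcal/mol, the farthest that the span runs from its median; the margin speaks of the shift alone and leaves open whether the continuum model is right; more than half of the median shift is margin here (0.7 kcal/mol of 1.1 kcal/mol): the direction carries to a further step, the size much less so. This step's barrier by the rule is 23.9 kcal/mol plus 1.1 kcal/mol, which is 25.0 kcal/mol, beside 25.5 kcal/mol computed in the conductor-like model of toluene, so that 0.5 kcal/mol lies between the two, inside the margin; had nothing been added, 1.6 kcal/mol would lie between the two. On the same geometries the more reliable ωB97M-V/def2-TZVP gives this step a gas-phase barrier of 36.4 kcal/mol.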